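On seeing `O=[C:5]=[CH2:2].FC=[C:4]=[O:3]>>O=[C:5]1[CH2:2]/[C:4](=C/F)[O:3]1`, the forecaster thought of two ketenes joining into a four-membered lactone ring. As drawn, from left to right, this step is a [2+2] cycloaddition of two ketenes to a 4-alkylidene beta-lactone (the diketene type). Partner A is `[CH2:2]=[C:5]=O`, which bears C2 and C5, and partner B is `[O:3]=[C:4]=CF`, which bears O3 and C4.

Read the drawing the way a synthetic chemist reads any ring closure on a route plan. C2 and C4 have to become bonded, and C5 and O3 have to become bonded, so two bonds form. The ring then runs from C5 to C2, on to C4, on to O3 and back to C5. C5 keeps its outer oxygen as a carbonyl. C4 keeps a double bond out of the ring to the carbon that bears the fluorine.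

The forecaster reasoned that the central carbon of a ketene would be strongly electrophilic. It reasoned that the fluorine on partner B should make C4 an even better acceptor and should leave O3 a slightly poorer donor. The unsubstituted methylene carbon C2 of partner A should be the most nucleophilic site on offer. The forecaster concluded that the main event would be a push from C2 into C4, and that the closure of C5-O3 would trail it. It expected C2-C4 to be fairly advanced at the transition state, and it expected C5-O3 to be still long. With one bond well formed and the other barely begun, the transition state should stand in the middle of the path. The forecaster argued that both linear partners would have to bend before much bonding was gained. It thought the fluorine should trim that cost somewhat, but it judged that the need to bend both partners would remain. The forecaster guessed a height for that climb, counted from the complex of the two partners.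

Now to the calculation, beginning with the structure at the top of the path, which has a single imaginary frequency of 301i cm-1. The path runs in one stage.

The carbon-carbon bond comes in with C2-C4 at 1.60 Å at the transition state. The forecast of 1.95 Å for C2-C4 came out 0.35 Å too long. In the ring itself the calculation has C2-C4 at 1.51 Å at the product end of the path.

Turn to the carbon-oxygen bond, where the optimised structure has C5-O3 at 2.43 Å at the transition state. The forecast of 2.55 Å for C5-O3 came out 0.12 Å too long, which counts as a hit. In the ring itself this bond has C5-O3 at 1.39 Å at the product end of the path.

Lengths are one ruler for a chemist, and there is a second one. By bond order is meant the Wiberg bond order in the IAO basis, by charge the IAO charge, at B3LYP-D3(BJ)/def2-SVP. The two new bonds carry a C2-C4 bond order of 0.78 at the transition state and a C5-O3 bond order of 0.17. C2-C4 has covered 77% of the way to its product bond order, and C5-O3 has covered 17% of the way to its product bond order. On average the two forming bonds stand at 47% of their change in bond order. The blind forecast that the transition state would be central holds: this is a central transition state.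

The two double bonds of the drawing that end up inside the ring carry a C2-C5 bond order of 1.16 at the transition state and a C4-O3 bond order of 1.43. As for the sequence, along the path C5-O3 lags behind C2-C4. The calculation assigns the step a synchronicity of 0.35 at the transition state. The motion over the top can be split up as well. C5-O3 makes up 92% of the stretching of the two forming bonds in the imaginary mode.

Charge crosses between the two molecules: partner A has given up 0.45 e of charge at the transition state, and partner B has taken up 0.45 e of charge at the transition state. On the frontier orbitals, the gap from the HOMO of partner B to the LUMO of partner A at B3LYP-D3(BJ)/def2-SVP, 5.5 eV, is larger than the gap from the HOMO of partner A to the LUMO of partner B at B3LYP-D3(BJ)/def2-SVP, 4.5 eV.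

Now for the energy, the part a synthetic chemist reaches for. The level is ωB97M-V/def2-TZVP//B3LYP-D3(BJ)/def2-SVP in the gas phase and the energies are given in electronic energy, unless something else is named; a barrier is counted from the complex of the two partners. The price of reshaping the two molecules comes first. The electronic distortion energy of partner B at B3LYP-D3(BJ)/def2-SVP in the gas phase, 28.7 kcal/mol, is larger than that of partner A, 13.5 kcal/mol. Against that price stands an electronic interaction energy of -31.4 kcal/mol between the two distorted partners at the transition state at B3LYP-D3(BJ)/def2-SVP in the gas phase. Over the whole step the calculation has a reaction energy of -35.8 kcal/mol in electronic energy between the minima at the two ends of the path at ωB97M-V/def2-TZVP//B3LYP-D3(BJ)/def2-SVP in the gas phase.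

The climb itself comes in two figures. One is a barrier in electronic energy above the separated molecules at B3LYP-D3(BJ)/def2-SVP in the gas phase that comes to 10.7 kcal/mol. The other is a barrier in electronic energy above the complex of the two partners at ωB97M-V/def2-TZVP//B3LYP-D3(BJ)/def2-SVP in the gas phase that comes to 14.5 kcal/mol. The blind forecast of 28.0 kcal/mol for the barrier in electronic energy above the complex of the two partners at ωB97M-V/def2-TZVP//B3LYP-D3(BJ)/def2-SVP in the gas phase came out 13.5 kcal/mol too high.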